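What barrier does the step `[H]/[N:9]=[CH:2]\[CH:1]=[C:6]=O>>O=[C:6]1[CH:1]2[NH:9][CH:2]12` have in two kinds of calculation on one set of geometries, and what is to be allowed for on a next step of its class? At one end of the open chain of the reactant stands an imine, with N9 double-bonded to C2. At the other end stands a ketene, with C6 double-bonded to C1 and to the oxygen. C2 and C1 are neighbours in the chain, linked by a single bond. Hydrogen is the one substituent on N9, on C2 and on C1. The steps classed with this one are steps that start from one molecule, taken from a public data set and computed anew; they share one pattern of bonds with it: a carbon-carbon bond forms, a carbon-nitrogen bond forms, a carbon-carbon double bond becomes a single bond and a carbon-nitrogen double bond becomes a single bond. In the steps of one class the same bonds change and the same ones share an atom; the members have at most 9 non-hydrogen atoms.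

In this step C2-C6 forms, joining the imine carbon to the carbonyl carbon of the ketene, and C1-N9 forms, joining the remaining ketene carbon to the imine nitrogen. C1-C6 drops to a single bond, and C2-N9 drops to a single bond. The product `O=[C:6]1[CH:1]2[NH:9][CH:2]12` is new in its rings: two three-membered rings share the bond between C1 and C2, one made of three carbons, the other of two carbons and N9. C1 and C2 each now bear three ring bonds and a hydrogen, N9 two ring bonds and a hydrogen, C6 two ring bonds and the carbonyl oxygen.

Barriers from the minimum at the reactant end of the path, in electronic energy, in the gas phase, on geometries optimised at B3LYP-D3(BJ)/def2-SVP. At B3LYP/def2-SVP this step's barrier is 82.0 kcal/mol, at B3LYP-D3(BJ)/def2-SVP 81.8 kcal/mol: a move by -0.2 kcal/mol. Eight of ten of the 91 steps of its class computed alike show a move between -1.6 kcal/mol and +0.5 kcal/mol, with a median of -0.4 kcal/mol: this step lies inside that span. A small median move, -0.4 kcal/mol: the allowance is what to mind; take the barrier at B3LYP/def2-SVP of a next step computed alike and add the median of its class; the barrier at B3LYP-D3(BJ)/def2-SVP should lie within 1.2 kcal/mol of that: the sum lay that near in eight of ten or more of the steps counted. With nothing added this step's barriers at B3LYP/def2-SVP and at B3LYP-D3(BJ)/def2-SVP lie 0.2 kcal/mol apart; the sum with the median, 81.6 kcal/mol, is 0.2 kcal/mol off, within the allowance. This step is one of the 91 steps counted.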